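Which groups sit on the reacting atoms? In `COC(=O)C[N+:1](=[CH2:7])[O-:8]`, N1 carries a methylene group that leads on to a methyl ester, and it bears the formal positive charge. O8 bears the formal negative charge, and C7 is a methylene end with no substituent. In `C[C:5]#[C:2]C=O`, C2 carries the aldehyde group and C5 carries a methyl group. The reaction as drawn is `COC(=O)C[N+:1](=[CH2:7])[O-:8].C[C:5]#[C:2]C=O>>COC(=O)C[N:1]1[CH2:7][C:5](C)=[C:2](C=O)[O:8]1`.

What must change? C7-C5 and O8-C2 are the two bonds that form. C7-N1 drops to a single bond and C5-C2 drops to a double bond. The product holds a ring of five atoms. The step drawn here, read from left to right, is a 1,3-dipolar cycloaddition of a nitrone to an alkyne.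

How high and how far downhill should the step go? The forecaster reasoned that the aldehyde group would make the alkyne electron-poor, so the nitrone should act as the electron-rich partner. It reasoned that O8 would be the more nucleophilic end of the dipole and that C2 would be the less electrophilic carbon. The forecaster expected a barrier raised by that mismatch, and it thought the small nitrone with its open C7 end would keep the step accessible. The forecaster reasoned that two pi bonds would be traded for two new single bonds. It expected the product to keep a conjugated aldehyde, and it expected the step to run strongly downhill.

Now the height of the barrier. From here on, unless something else is named, an energy here is an electronic energy at ωB97M-V/def2-TZVP on geometries from B3LYP-D3(BJ)/def2-SVP in the gas phase and a barrier is counted from the separated molecules. The calculation gives an 8.2 kcal/mol barrier in electronic energy above the separated molecules at ωB97M-V/def2-TZVP//B3LYP-D3(BJ)/def2-SVP in the gas phase. The blind forecast of 16.0 kcal/mol for the barrier in electronic energy above the separated molecules at ωB97M-V/def2-TZVP//B3LYP-D3(BJ)/def2-SVP in the gas phase was 7.8 kcal/mol too high.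

What does the kind of energy do to that figure? With zero-point energy the count comes to a 10.1 kcal/mol barrier in electronic energy with zero-point energy above the separated molecules at ωB97M-V/def2-TZVP//B3LYP-D3(BJ)/def2-SVP in the gas phase. Enthalpy brings a 9.2 kcal/mol barrier in enthalpy above the separated molecules at ωB97M-V/def2-TZVP//B3LYP-D3(BJ)/def2-SVP in the gas phase. Free energy brings a 25.0 kcal/mol barrier in free energy (harmonic, 1 atm) above the separated molecules at ωB97M-V/def2-TZVP//B3LYP-D3(BJ)/def2-SVP in the gas phase. Grimme's treatment of the low modes gives a 24.5 kcal/mol barrier in free energy (low modes after Grimme, 1 atm) above the separated molecules at ωB97M-V/def2-TZVP//B3LYP-D3(BJ)/def2-SVP in the gas phase.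

The standard state of a free energy names the reference at which every species is taken, a fixed pressure for a gas or a fixed concentration for dissolved molecules. The concentration standard gives a 23.1 kcal/mol barrier in free energy (harmonic, 1 M) above the separated molecules at ωB97M-V/def2-TZVP//B3LYP-D3(BJ)/def2-SVP in the gas phase. Grimme's low modes on that standard give a 22.6 kcal/mol barrier in free energy (low modes after Grimme, 1 M) above the separated molecules at ωB97M-V/def2-TZVP//B3LYP-D3(BJ)/def2-SVP in the gas phase.

From where is the count made? The other zero is the complex that the two partners form. That minimum lies beneath a 16.2 kcal/mol barrier in electronic energy above the complex of the two partners at ωB97M-V/def2-TZVP//B3LYP-D3(BJ)/def2-SVP in the gas phase. Free energy from the same zero gives an 18.5 kcal/mol barrier in free energy (harmonic, 1 atm) above the complex of the two partners at ωB97M-V/def2-TZVP//B3LYP-D3(BJ)/def2-SVP in the gas phase.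

Where does the step lead? The path has a reaction energy that comes to -43.9 kcal/mol in electronic energy between the minima at the two ends of the path at B3LYP-D3(BJ)/def2-SVP in the gas phase. The path also has a reaction energy that comes to -47.0 kcal/mol in electronic energy between the minima at the two ends of the path at ωB97M-V/def2-TZVP//B3LYP-D3(BJ)/def2-SVP in the gas phase. The two sides have a reaction energy that comes to -55.0 kcal/mol in electronic energy between the separate, relaxed molecules of the two sides at ωB97M-V/def2-TZVP//B3LYP-D3(BJ)/def2-SVP in the gas phase. The blind forecast of -38.0 kcal/mol for the reaction energy in electronic energy between the separate, relaxed molecules of the two sides at ωB97M-V/def2-TZVP//B3LYP-D3(BJ)/def2-SVP in the gas phase was 17.0 kcal/mol too high.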